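In the reaction `CC(=O)[N-:9][N+:7](C)=[CH2:2].CN(C)[CH:6]=[CH2:4]>>CC(=O)[N:9]1[N:7](C)[CH2:2][C@H:6](N(C)C)[CH2:4]1`, an acetyl group sits on N9 and a methyl group on N7, and a dimethylamino group sits on C6 of the other partner. The step drawn here, read from left to right, is a 1,3-dipolar cycloaddition of an azomethine imine to an alkene.

The azomethine imine `CC(=O)[N-:9][N+:7](C)=[CH2:2]` brings a chain of three reacting atoms: N9, N7 and C2. N9 carries the formal negative charge and is bonded to the carbonyl carbon of the acetyl group. N7 carries the formal positive charge, bears its methyl group and is joined to C2 by a double bond. C2 is a methylene end, with two hydrogens and no other substituent. The alkene `CN(C)[CH:6]=[CH2:4]` brings two reacting atoms, C6 and C4, joined by a double bond. C6 bears one hydrogen and the nitrogen of the dimethylamino group, and C4 is a methylene end. The two ends of the three-atom chain meet the two alkene carbons: C2 bonds to C6, the carbon with the dimethylamino group, and N9 bonds to C4, the methylene end. Thus C2-C6 forms and N9-C4 forms, while C2-N7 drops to a single bond and C6-C4 drops to a single bond. The product `CC(=O)[N:9]1[N:7](C)[CH2:2][C@H:6](N(C)C)[CH2:4]1` is neutral at N9 and N7 and holds a new five-membered ring of N9, N7, C2, C6 and C4, in which C6 is a stereocentre bearing one hydrogen and the dimethylamino group.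

Barriers from the separated molecules, in electronic energy, in the gas phase, on geometries optimised at B3LYP-D3(BJ)/def2-SVP. From B3LYP/def2-SVP to B3LYP-D3(BJ)/def2-SVP this step's barrier goes from 22.6 kcal/mol to 13.6 kcal/mol: by -9.0 kcal/mol. Among the 95 steps of its class computed alike the median move is -9.6 kcal/mol; between -10.3 kcal/mol and -8.2 kcal/mol lie eight of ten: this step lies inside that span. For a next step of this class computed alike: add the class's median to the barrier at B3LYP/def2-SVP and allow for 1.4 kcal/mol: in eight of ten or more of these steps the sum lay that near the barrier at B3LYP-D3(BJ)/def2-SVP. For this step the sum is 13.0 kcal/mol and the barrier at B3LYP-D3(BJ)/def2-SVP 13.6 kcal/mol: 0.6 kcal/mol apart, within the allowance; taken as it is, the barrier at B3LYP/def2-SVP misses that at B3LYP-D3(BJ)/def2-SVP by 9.0 kcal/mol; this step is one of the 95 steps counted.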